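Drawn as `C[N:3](O)[C:9](=O)[C:1](C)(C)[C:8]#N>>C[C:1](C)=[C:9]=O.C[N:3](O)[C:8]#N`, the step starts from a single molecule in which the carbonyl carbon C9 is bonded to N3 and to C1, with a methyl group and a hydroxy group on N3, and two methyl groups and the cyano carbon C8 on C1. The steps classed with this one are steps that start from one molecule, taken from two public data sets and computed anew; they share one pattern of bonds with it: a carbon-nitrogen bond forms, a carbon-carbon bond breaks, a carbon-nitrogen bond breaks and a carbon-carbon single bond becomes a double bond. Of a structure only the changing bonds, and which of them have an atom in common, decide on membership; 10 non-hydrogen atoms is the largest member's size. The reactant is a hydroxamic acid, with N3 as its amide nitrogen and C9 as its acyl carbon. C1 bears no hydrogen: its four neighbours are C9, C8 and the two methyl carbons. C8 is triply bonded to the unlabelled cyano nitrogen. In the reactant, N3 and C8 have no bond between them and are linked through C9 and C1. Every species is drawn without a formal charge. The new bond N3-C8 forms between these two atoms. C1-C8 breaks, which parts the cyano group from C1. N3-C9 breaks as well, which parts the nitrogen from the acyl carbon. In the same step C1-C9 rises to a double bond. At the saddle point N3, C9, C1 and C8 form a ring of four atoms. One molecule thus gives two. In the ketene `C[C:1](C)=[C:9]=O`, C9 now carries two double bonds, one of them to C1, which bears the two methyl groups. In the cyanamide `C[N:3](O)[C:8]#N`, N3 bears the cyano group where the reactant had the acyl group. One level throughout, B3LYP-D3(BJ)/def2-SVP, geometries and harmonic frequencies included; 298.15 K, an ideal gas at 1 atm; in this class one molecule passes through the saddle point; each barrier is taken from the minimum at the reactant end of the path. To reach a free energy of activation the electronic barrier is corrected for zero-point energy, for thermal enthalpy and, through minus the temperature times its change, for entropy. This step's barrier: 81.0 kcal/mol in electronic energy, 78.2 kcal/mol in free energy; the correction is -2.8 kcal/mol. In the 387 steps counted for this class the median correction is -1.9 kcal/mol, four in five from -3.4 kcal/mol to -0.8 kcal/mol; this step's correction lies inside that range. With only the electronic barrier of a further step in hand: take off 1.9 kcal/mol, keep 1.5 kcal/mol as margin; at least four of five counted steps lay inside. On this step the rule predicts 79.1 kcal/mol, the calculation finds 78.2 kcal/mol, 0.9 kcal/mol away, inside the margin.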